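How does this peracid pass an oxygen atom to the double bond of the amide, and how high is the barrier for that step?

Take the drawn reaction and read off the groups around each reacting atom: `NC(=O)[CH:7]=[CH2:8].FC(F)(F)[C:2](=[O:10])[O:6][OH:3]>>NC(=O)[C@H:7]1[CH2:8][O:3]1.FC(F)(F)[C:2]([OH:10])=[O:6]`. In the amide, C7 and C8 are joined by the double bond. C7 carries the amide group, bound through its carbonyl carbon, and C8 is a bare methylene end. In the peracid, C2 is the carbonyl carbon: it carries the trifluoromethyl group, a double bond to O10 and a single bond to O6. O6 is joined to O3 by the peroxide link, and O3 ends the chain with H3.

Now go through the right-hand side atom by atom. O3 is bonded to C7 and to C8, and those three atoms make a three-membered ring, with the amide group still on C7. O3 has parted from O6 and has given up H3, which now stands on O10. C2 keeps its trifluoromethyl group and is now the carbon of a carboxylic acid, with O6 as its carbonyl oxygen and O10 as its hydroxyl oxygen. Notice the exchange of roles: the oxygen drawn with the double bond in the peracid carries the hydrogen in the product, and the oxygen from the peroxide link becomes the carbonyl oxygen.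

Count the bonds. Three bonds form, C8-O3, C7-O3 and H3-O10, and two break, O3-H3 and O3-O6. C8-C7 drops to a single bond, C2-O10 drops to a single bond, and O6-C2 rises to a double bond. All eight changes belong to the same step. How high is that step?

No structure was relaxed in a solvent: each number there rests on single points at the gas-phase geometries and is set against the gas phase; energies are electronic, at B3LYP-D3(BJ)/def2-SVP, the barrier counted from the complex of the two partners; 0.5 kcal/mol or less counts as about the same. The calculation gives this step a barrier of 15.7 kcal/mol in the gas phase. In the conductor-like model acetonitrile lowers the barrier by 1.8 kcal/mol and toluene lowers it by 1.0 kcal/mol. In SMD acetonitrile lowers the barrier by 1.6 kcal/mol and toluene lowers it by 1.1 kcal/mol. The conductor-like model and SMD lie within 0.5 kcal/mol of each other in the barrier, for each solvent. The charges are IAO charges. The named atoms are C7 and C8 of the double bond, C2, O3, O6 and O10 of the peracid, and its hydrogen H3; at them C8-O3, C7-O3 and H3-O10 form, O3-H3 and O3-O6 break, C8-C7 and C2-O10 drop to single bonds, and O6-C2 rises to a double bond. At the transition state the named atoms bear about as much charge, signs aside, as at the reactant end of the path. In every 100 steps computed alike whose named atoms bear about as much charge, signs aside, at the transition state, acetonitrile in the conductor-like model lowers the barrier in 47, raises it in 18 and leaves it about the same in 35: this step belongs to the 47 with the lower barrier; in SMD acetonitrile lowers this step's barrier.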